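`CO[C:4]1=[C:2](C)[C@H:3]2[C:1](=O)[O:6][C@:5]1(C(F)(F)F)[CH:8]=[CH:10]2>>O=[C:1]=[O:6].CO[c:4]1[c:5](C(F)(F)F)[cH:8][cH:10][cH:3][c:2]1C`

`CO[C@:5]12[CH:8]=[CH:10][C@H:3]([C:1](=O)[O:6]1)[C:2](C)=[C:4]2OC>>CO[c:5]1[cH:8][cH:10][cH:3][c:2](C)[c:4]1OC.O=[C:1]=[O:6]`

Each of the two reactions drawn here, read from left to right, is a retro-Diels-Alder loss of carbon dioxide from the bicyclic adduct of a 2-pyrone and an alkyne.

Same in both: the skeleton and the bonds that go. Each reactant is a bicycle with bridgeheads C3 and C5, linked by three bridges of two atoms each. One bridge is the lactone unit, C1 and O6, with a carbonyl oxygen on C1. Another is C8 and C10, joined by a double bond, each with one hydrogen. The third is C2 and C4, also joined by a double bond, with a methyl group on C2 and a methoxy group on C4. C3 carries a hydrogen.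

Two bonds break, C3-C1 and C5-O6, and no bond forms between atoms that were apart. That removes the lactone bridge: C1, O6 and the carbonyl oxygen leave as carbon dioxide, and C1-O6 rises to a double bond. The carbons C2, C3, C10, C8, C5 and C4 already make up a six-membered ring in the reactant, and this ring ends as a benzene ring.

The one change is the group on C5: the trifluoromethyl member has a trifluoromethyl group there, the methoxy member a second methoxy group. C5 is a bridgehead and loses its bond to O6, so the varied group sits directly on a reacting atom, and C4 with its methoxy group is its neighbour.

Products: carbon dioxide from both members, plus a benzene ring with methyl on C2 and methoxy on C4. On C5 that ring has a trifluoromethyl group from the trifluoromethyl member and a methoxy group from the methoxy member.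

The level and the medium stay the same throughout: B3LYP-D3(BJ)/def2-SVP, in the gas phase; at 1.0 kcal/mol or less a gap counts as too close to call; the geometries come from B3LYP-D3(BJ)/def2-SVP for both kinds of energy, the harmonic frequencies from the same level; for either member a barrier is the height above the reactant at its lowest located minimum; a zero-point-corrected energy holds the electronic energy and the zero-point energy of the harmonic vibrations.

For the trifluoromethyl member the barrier in electronic energy is 15.4 kcal/mol, for the methoxy member it is 9.0 kcal/mol; between the two lies a gap of 6.4 kcal/mol, the methoxy member being the lower.

The trifluoromethyl member comes to a barrier of 13.8 kcal/mol in the zero-point-corrected energy, the methoxy member to one of 7.8 kcal/mol, a gap of 6.0 kcal/mol with the methoxy member as the lower.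

The change from electronic energy to the zero-point-corrected energy moves the trifluoromethyl member's barrier by -1.6 kcal/mol and the methoxy member's by -1.2 kcal/mol; taken as the methoxy member's barrier less the trifluoromethyl member's, the gap is -6.4 kcal/mol in electronic energy and -6.0 kcal/mol in the zero-point-corrected energy, a move of 0.4 kcal/mol.

Over 329 counted pairs, made of 247 reactions of this class, 1.7 kcal/mol is the median size of a barrier's move and 0.1 kcal/mol that of a gap's; eight of ten gaps move by 0.2 kcal/mol or less; of the 129 pairs whose gap is called in electronic energy, the order in the zero-point-corrected energy is the same in 123, the reverse in none and too close to call in 6; the class's count takes in this pair too.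

For a further pair of this class, the gap in the zero-point-corrected energy is usually found within 0.2 kcal/mol of the gap in electronic energy; a single barrier is another matter: its median move, 1.7 kcal/mol, is at least twice the gap's, 0.1 kcal/mol; none of these numbers says how accurate the harmonic treatment is.

For this pair the gap's move is 0.4 kcal/mol: beyond the 0.2 kcal/mol that covers eight cases of ten; and the order stands: the lower barrier is the methoxy member's in electronic energy and in the zero-point-corrected energy.

How often such an estimate holds was counted on some computed cases of the class; for further cases it may hold less often.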